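How high is the climb when this four-membered ring opens, and where along the way does its top lie?

Start with what the drawing gives you: `COC(=O)CC(=O)[N:1]1[CH:4]=[CH:7][CH2:3]1`. The reactant holds a four-membered ring. N1 sits in that ring and carries the acyl chain: a carbonyl carbon directly on N1, then a methylene group, then a methyl ester. Next to N1 stand C4 and C3. C3 is a methylene carbon with two hydrogens, C4 and C7 each carry one hydrogen and are joined by the ring's double bond, and C7 links to C3 by a single bond. No further substituent stands on any ring carbon.

The whole change reads: `COC(=O)CC(=O)[N:1]1[CH:4]=[CH:7][CH2:3]1>>COC(=O)CC(=O)/[N:1]=[CH:4]/[CH:7]=[CH2:3]`.

As drawn, from left to right, this step is a ring opening of N-acyl-2-azetines to N-acyl-1-azadienes.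

Now compare the two sides. N1-C3 breaks, and that is the one bond drawn as lost. N1-C4 rises to a double bond, C4-C7 drops to a single bond, and C7-C3 rises to a double bond. The product is an open chain: the acyl group on N1, N1 doubly bonded to C4, C4 singly bonded to C7, and C7 doubly bonded to the methylene carbon C3. The ring is gone, and the ester end takes part in none of these changes as drawn.

To follow this along the path, you need two conventions. The bond orders are of Wiberg's kind, in the IAO basis. Unless the sentence names something else, read every energy as electronic energy at B3LYP-D3(BJ)/def2-SVP in the gas phase and every barrier as measured from the minimum at the reactant end of the path.

Keep your eye on N1-C3, the bond that breaks. At 24% of the stretch of the path in which the bonds change, the electronic energy at B3LYP-D3(BJ)/def2-SVP in the gas phase is 19.4 kcal/mol above the minimum at the reactant end of the path, with N1-C3 at 1.79 Å (bond order 0.83).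

The path runs in one stage. How high is the top of the climb? The calculation finds a barrier that comes to 32.5 kcal/mol in electronic energy above the minimum at the reactant end of the path at B3LYP-D3(BJ)/def2-SVP in the gas phase. Beside that number stands a barrier that comes to 34.9 kcal/mol in electronic energy above the minimum at the reactant end of the path at ωB97M-V/def2-TZVP//B3LYP-D3(BJ)/def2-SVP in the gas phase.

Where does the transition state lie? The transition state comes at 57% of the stretch of the path in which the bonds change. Judged by how far the bond change has come at the transition state, 48% (under 40% early, over 60% late), the transition state is central; the per cent of the stretch says where it lies on the way, which is another measure.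

And where does N1-C3 reach the middle of its change? N1-C3 reaches half of its change at 59% of the stretch of the path in which the bonds change.

Look once more at N1-C3. At 99% of the stretch of the path in which the bonds change, the electronic energy at B3LYP-D3(BJ)/def2-SVP in the gas phase is 15.6 kcal/mol above the minimum at the reactant end of the path, with N1-C3 at 2.35 Å (bond order 0.15).

From the point at 99% of that stretch the energy has 25.2 kcal/mol yet to fall to the minimum at the product end of the path. The step as drawn carries a reaction energy that comes to -9.6 kcal/mol in electronic energy between the minima at the two ends of the path at B3LYP-D3(BJ)/def2-SVP in the gas phase.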